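In the ketene `C[C:8](C)=[C:9]=O`, C8 carries two methyl groups and is doubly bonded to C9, which carries the oxygen. In the alkyne `CC(=O)[C:4]#[CH:7]`, C4 carries an acetyl group and C7 carries one hydrogen. The reaction as drawn is `C[C:8](C)=[C:9]=O.CC(=O)[C:4]#[CH:7]>>CC(=O)[C:4]1=[CH:7][C:9](=O)[C:8]1(C)C`. The step drawn here, read from left to right, is a [2+2] cycloaddition of a ketene with an alkyne to a cyclobutenone. Two bonds form, C8-C4 and C9-C7, and C8-C9 drops to a single bond while C4-C7 drops from a triple to a double bond. The product has a four-membered ring, and its ring double bond carries the acetyl group.

From the structures one would expect the central ketene carbon C9 to be the electrophilic site. The forecaster reasoned that conjugation with the acetyl group depletes the terminal carbon C7. Pairing C9 with C7 should then put two electrophilic centres together. The forecaster judged that this mismatch would make the step sluggish, and that alkynes would react with ketenes more slowly than alkenes. The forecaster expected the two methyl groups on C8 to help somewhat by stabilising positive character developing there, a premise that is probably mistaken, since C8 is the ketene's nucleophilic carbon and usually becomes enolate-like. For the reaction energy the forecaster reasoned that two weak pi bonds traded for two sigma bonds would make the step clearly downhill. Lost ketene and alkyne conjugation should offset some of that gain. The conjugation of the acetyl group with the ring double bond should add a little stabilisation.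

How high is the barrier? Energies are given in electronic energy at ωB97M-V/def2-TZVP//B3LYP-D3(BJ)/def2-SVP in the gas phase, unless something else is named, and a barrier is counted from the separated molecules. The calculation arrives at a barrier in electronic energy above the separated molecules at ωB97M-V/def2-TZVP//B3LYP-D3(BJ)/def2-SVP in the gas phase that comes to 24.3 kcal/mol. The blind forecast of 33.0 kcal/mol for the barrier in electronic energy above the separated molecules at ωB97M-V/def2-TZVP//B3LYP-D3(BJ)/def2-SVP in the gas phase lies 8.7 kcal/mol over the calculated value.

The same saddle point carries other numbers when the kind of energy changes. Zero-point energy brings a barrier in electronic energy with zero-point energy above the separated molecules at ωB97M-V/def2-TZVP//B3LYP-D3(BJ)/def2-SVP in the gas phase that comes to 24.6 kcal/mol. The next kind of energy yields a barrier in enthalpy above the separated molecules at ωB97M-V/def2-TZVP//B3LYP-D3(BJ)/def2-SVP in the gas phase that comes to 24.2 kcal/mol. The step to free energy gives a barrier in free energy (harmonic, 1 atm) above the separated molecules at ωB97M-V/def2-TZVP//B3LYP-D3(BJ)/def2-SVP in the gas phase that comes to 36.6 kcal/mol.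

The treatment of low modes after Grimme gives each vibration an entropy between that of a harmonic oscillator and that of a free rotor, closer to the rotor the softer the vibration, while zero-point energy and enthalpy stay harmonic. This treatment yields a barrier in free energy (low modes after Grimme, 1 atm) above the separated molecules at ωB97M-V/def2-TZVP//B3LYP-D3(BJ)/def2-SVP in the gas phase that comes to 37.3 kcal/mol.

The standard state comes next. The harmonic treatment then gives a barrier in free energy (harmonic, 1 M) above the separated molecules at ωB97M-V/def2-TZVP//B3LYP-D3(BJ)/def2-SVP in the gas phase that comes to 34.7 kcal/mol. The treatment of low modes gives a barrier in free energy (low modes after Grimme, 1 M) above the separated molecules at ωB97M-V/def2-TZVP//B3LYP-D3(BJ)/def2-SVP in the gas phase that comes to 35.5 kcal/mol.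

The level of theory is the remaining variable, with the geometries kept. On the geometries optimised at B3LYP-D3(BJ)/def2-SVP, the saddle point's and those of the minima on both sides, the barrier in electronic energy above the separated molecules in the gas phase comes to 17.0 kcal/mol at B3LYP-D3(BJ)/def2-SVP, 22.8 kcal/mol at B3LYP/6-31G(d), 22.8 kcal/mol at M06-2X/6-311+G(d,p), 17.0 kcal/mol at PBE0-D3(BJ)/def2-TZVP and 24.3 kcal/mol at ωB97M-V/def2-TZVP. Taking the levels in turn, set against B3LYP-D3(BJ)/def2-SVP, B3LYP/6-31G(d)//B3LYP-D3(BJ)/def2-SVP raises the barrier, counted from the separated molecules, by 5.8 kcal/mol, both in electronic energy in the gas phase. Next, set against B3LYP-D3(BJ)/def2-SVP, M06-2X/6-311+G(d,p)//B3LYP-D3(BJ)/def2-SVP raises the barrier, counted from the separated molecules, by 5.8 kcal/mol, both in electronic energy in the gas phase. Finally, set against B3LYP-D3(BJ)/def2-SVP, PBE0-D3(BJ)/def2-TZVP//B3LYP-D3(BJ)/def2-SVP moves the barrier, counted from the separated molecules, by 0.0 kcal/mol, which counts as about the same, both in electronic energy in the gas phase.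

The step leads to the cyclobutenone `CC(=O)C1=CC(=O)C1(C)C`. The two sides show a reaction energy of -46.4 kcal/mol in electronic energy between the separate, relaxed molecules of the two sides at ωB97M-V/def2-TZVP//B3LYP-D3(BJ)/def2-SVP in the gas phase. The blind forecast of -32.0 kcal/mol for the reaction energy in electronic energy between the separate, relaxed molecules of the two sides at ωB97M-V/def2-TZVP//B3LYP-D3(BJ)/def2-SVP in the gas phase lies 14.4 kcal/mol over the calculated value. The path shows a reaction energy of -40.7 kcal/mol in electronic energy between the minima at the two ends of the path at ωB97M-V/def2-TZVP//B3LYP-D3(BJ)/def2-SVP in the gas phase. The geometry's own level shows a reaction energy of -40.7 kcal/mol in electronic energy between the minima at the two ends of the path at B3LYP-D3(BJ)/def2-SVP in the gas phase.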